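`[CH2:6]=[N+:7]=[N-:1].C/[CH:5]=[N:4]/c1ccc(Cl)cc1`

Five atoms make the ring I have to watch: C6, N7, N1, N4 and C5. I write the step out as drawn: `[CH2:6]=[N+:7]=[N-:1].C/[CH:5]=[N:4]/c1ccc(Cl)cc1>>C[C@H:5]1[CH2:6][N:7]=[N:1][N:4]1c1ccc(Cl)cc1`. As drawn, from left to right, this step is a 1,3-dipolar cycloaddition of a diazo compound to an imine.

I read the left side. C6 is the methylene carbon of the diazo compound and carries two hydrogens. N7 is its middle nitrogen, with a formal plus charge. N1 is its terminal nitrogen, with a formal minus charge. On the imine, C5 carries one hydrogen and the methyl group. N4 carries the chlorophenyl ring. The chlorine stands on the ring carbon opposite the one bonded to N4.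

Now the right side. Two bonds form: C6-C5 and N1-N4. That closes a five-membered ring, so the product holds C5, C6, N7, N1 and N4 in one cycle. C6-N7 drops to a single bond. C5-N4 drops to a single bond. The formal charges on N7 and N1 are gone. No atom leaves. I commit to that map.

Three things stay open: how high the climb is, where the transition state lies, and whether the two new bonds change as one. I fix my terms. Barriers are counted from the complex of the two partners; unless something else is named they are given in electronic energy, in the gas phase, at B3LYP-D3(BJ)/def2-SVP. The bond orders are of Wiberg's kind, in the IAO basis and the charges are IAO charges.

I begin with the pair C6 and C5, then the pair N1 and N4. At 25% of the stretch of the path in which the bonds change the electronic energy at B3LYP-D3(BJ)/def2-SVP in the gas phase is 19.4 kcal/mol above the complex of the two partners, with C6-C5 at 2.07 Å (bond order 0.42), N1-N4 at 2.41 Å (0.19).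

Where does the transition state lie? The transition state comes at 28% of the stretch of the path in which the bonds change. How high does it stand? The climb comes out as a 19.7 kcal/mol barrier in electronic energy above the complex of the two partners at B3LYP-D3(BJ)/def2-SVP in the gas phase. Beside it stands a 21.2 kcal/mol barrier in electronic energy above the complex of the two partners at ωB97M-V/def2-TZVP//B3LYP-D3(BJ)/def2-SVP in the gas phase. How far have the bond changes come there? Judged by how far the bond changes have come at the transition state, 34% on average (under 40% early, over 60% late), the transition state is early; the per cent of the stretch says where it lies on the way, which is another measure.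

Do C6-C5 and N1-N4 change together or one after the other? Along the path N1-N4 lags behind C6-C5. For the two new bonds, C6-C5 reaches half of its change at 28% of the stretch of the path in which the bonds change, while N1-N4 reaches half of its change at 56% of that stretch. The path has a single stage.

I turn to N1 and N4 once more, and to C5 and C6. At 99% of the stretch of the path in which the bonds change the electronic energy at B3LYP-D3(BJ)/def2-SVP in the gas phase is 8.0 kcal/mol below the complex of the two partners, with C6-C5 at 1.53 Å (bond order 0.99), N1-N4 at 1.44 Å (1.02). At 99% of that stretch the path is not yet at its end: the energy there lies 12.5 kcal/mol above the minimum at the product end of the path. The calculation gives a -20.5 kcal/mol reaction energy in electronic energy between the minima at the two ends of the path at B3LYP-D3(BJ)/def2-SVP in the gas phase.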